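Groups first, as drawn in `COC1=[CH:2][C@:4]2(CO)[N:6]=[N:10][C@H:1]1[N:7]=[N:9]2>>COc1[cH:1][n:10][n:6][c:4](CO)[cH:2]1.[N:7]#[N:9]`: C4 carries a hydroxymethyl group, C1 carries one hydrogen, and the alkene carbon bonded to C1 carries a methoxy group. As drawn, from left to right, this step is a retro-Diels-Alder loss of dinitrogen from the bicyclic adduct of an azine and an alkyne. The left side is one molecule, `COC1=[CH:2][C@:4]2(CO)[N:6]=[N:10][C@H:1]1[N:7]=[N:9]2`, a cage with C1 and C4 as bridgeheads, joined by three bridges of two atoms each: N6 and N10, N7 and N9, and the two alkene carbons. Both nitrogen bridges are drawn with a nitrogen-nitrogen double bond. The right side is two molecules: `COc1[cH:1][n:10][n:6][c:4](CO)[cH:2]1`, a pyridazine whose adjacent ring nitrogens are N6 and N10, and `[N:7]#[N:9]`, dinitrogen, made of N7 and N9. Two bonds break, C4-N9 and N7-C1, and they are the two links between the N7-N9 bridge and the bridgeheads. Nothing new joins atoms that are apart on the left. N9-N7 rises to a triple bond. C4-N6, C4-C2 and C1-N10, drawn single on the left, gain double-bond character. N10-N6, drawn double on the left, drops to a ring bond of the pyridazine. The pyridazine ring has six atoms. C1 and C4 carry stereo marks on the left and none on the right. Geometries, harmonic frequencies and energies are all computed at B3LYP-D3(BJ)/def2-SVP in the gas phase; the class is one in which one molecule becomes two; both reaction energies are differences between the separate, relaxed molecules of the two sides, product side less reactant side; each species counts as an ideal gas at 1 atm, 298.15 K; what is called the entropy term is minus the temperature times the change of entropy: plus where entropy is lost, minus where it is gained. In electronic energy the reaction energy is -62.6 kcal/mol, in free energy -76.3 kcal/mol: this step's correction comes to -13.7 kcal/mol. The entropy term alone comes to -12.7 kcal/mol: two molecules move and turn freely where one did, and what was vibration is now free motion; the remaining -1.0 kcal/mol of the correction comes from zero-point energy and thermal enthalpy. Over all 8,900 computed steps in which one molecule becomes two, whatever their class, none larger than 27 non-hydrogen atoms, the median of the corrections is -15.2 kcal/mol and four in five fall between -17.1 kcal/mol and -13.4 kcal/mol; where no class is known, the rule by the count of molecules serves: take 15.2 kcal/mol off the electronic reaction energy and keep a margin of 1.9 kcal/mol. That margin comes from the steps counted, most of which lose a small molecule, and does not hold for every class: many steps that split a molecule take off about 18 kcal/mol. Narrowed to this class (54 counted steps) the median correction is -13.4 kcal/mol and four in five fall between -14.3 kcal/mol and -13.1 kcal/mol; this step's own correction lies inside that range. On a further step of the class the estimate of the reaction energy in free energy is its electronic reaction energy less 13.4 kcal/mol, with a margin of 0.9 kcal/mol (how far that range reaches from its median: at least four in five of the counted steps stay within that margin); a margin here is on the correction alone, not on the reaction energy's own accuracy. On this step the rule by the count of molecules gives -77.8 kcal/mol against -76.3 kcal/mol computed: 1.5 kcal/mol apart, inside the count's margin of 1.9 kcal/mol. The class's rule, worked likewise: -62.6 kcal/mol less 13.4 kcal/mol gives -76.0 kcal/mol, and that lies 0.3 kcal/mol from the computed -76.3 kcal/mol, inside the class's margin of 0.9 kcal/mol; on this step the class's rule is the closer of the two.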